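`[N-:1]=[N+:9]=[O:7].Brc1ccc([C:4]#[CH:3])cc1`

Two new bonds to make: O7-C3 and N1-C4, in `[N-:1]=[N+:9]=[O:7].Brc1ccc([C:4]#[CH:3])cc1>>Brc1ccc(-[c:4]2[n:1][n:9][o:7][cH:3]2)cc1`. Nothing on the drawing breaks outright. O7-N9 and N9-N1 are drawn double on the left, C3-C4 is drawn triple, and all three stay on as links of the new ring. Reading that ring off the right side: N1 is joined to N9, N9 to O7, O7 to C3, C3 to C4, and C4 back to N1, five atoms in all. C3 keeps its hydrogen, C4 keeps the bromophenyl group, and the bromine takes no part in any of these bonds.

The step drawn here, read from left to right, is a 1,3-dipolar cycloaddition of nitrous oxide to an alkyne.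

The saddle point and the minima on both sides were optimised at B3LYP-D3(BJ)/def2-SVP in the gas phase, and at that saddle point the reacting atoms form a ring of five atoms. Open questions for later me: how high is the barrier at the geometry's own level, what do other levels give on these same structures, and how far from the geometry's own number does each one land?

Start at home. Unless the sentence names something else, read every energy as electronic energy at B3LYP-D3(BJ)/def2-SVP in the gas phase and every barrier as measured from the separated molecules. The optimised structures give a 24.5 kcal/mol barrier at B3LYP-D3(BJ)/def2-SVP in the gas phase, in electronic energy, above the separated molecules.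

Now the single points, with the basis set changed for a start: this stop comes to a 28.0 kcal/mol barrier at B3LYP-D3(BJ)/def2-TZVP//B3LYP-D3(BJ)/def2-SVP in the gas phase, in electronic energy, above the separated molecules. Next on the list is a 28.9 kcal/mol barrier at B3LYP/def2-SVP//B3LYP-D3(BJ)/def2-SVP in the gas phase, in electronic energy, above the separated molecules. Changing the basis set again brings a 27.1 kcal/mol barrier at B3LYP/6-31G(d)//B3LYP-D3(BJ)/def2-SVP in the gas phase, in electronic energy, above the separated molecules. A different functional on that basis set gives a 28.2 kcal/mol barrier at M06-2X/6-31G(d)//B3LYP-D3(BJ)/def2-SVP in the gas phase, in electronic energy, above the separated molecules.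

What about the product side, on the same tour? The geometry's own level has a reaction energy of -44.4 kcal/mol at B3LYP-D3(BJ)/def2-SVP in the gas phase, in electronic energy, between the separate, relaxed molecules of the two sides. The basis set change gives a reaction energy of -38.6 kcal/mol at B3LYP-D3(BJ)/def2-TZVP//B3LYP-D3(BJ)/def2-SVP in the gas phase, in electronic energy, between the separate, relaxed molecules of the two sides. Then comes a reaction energy of -40.2 kcal/mol at B3LYP/def2-SVP//B3LYP-D3(BJ)/def2-SVP in the gas phase, in electronic energy, between the separate, relaxed molecules of the two sides. The next stop has a reaction energy of -44.5 kcal/mol at B3LYP/6-31G(d)//B3LYP-D3(BJ)/def2-SVP in the gas phase, in electronic energy, between the separate, relaxed molecules of the two sides. The tour closes with a reaction energy of -50.8 kcal/mol at M06-2X/6-31G(d)//B3LYP-D3(BJ)/def2-SVP in the gas phase, in electronic energy, between the separate, relaxed molecules of the two sides.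

Back to the barrier, for the last open question, with the stops in the same order. For the basis set change, going from B3LYP-D3(BJ)/def2-SVP to B3LYP-D3(BJ)/def2-TZVP//B3LYP-D3(BJ)/def2-SVP, in electronic energy in the gas phase, raises the barrier, counted from the separated molecules, by 3.5 kcal/mol. Then, going from B3LYP-D3(BJ)/def2-SVP to B3LYP/def2-SVP//B3LYP-D3(BJ)/def2-SVP, in electronic energy in the gas phase, raises the barrier, counted from the separated molecules, by 4.4 kcal/mol. At the next stop, going from B3LYP-D3(BJ)/def2-SVP to B3LYP/6-31G(d)//B3LYP-D3(BJ)/def2-SVP, in electronic energy in the gas phase, raises the barrier, counted from the separated molecules, by 2.6 kcal/mol. And for the different functional, going from B3LYP-D3(BJ)/def2-SVP to M06-2X/6-31G(d)//B3LYP-D3(BJ)/def2-SVP, in electronic energy in the gas phase, raises the barrier, counted from the separated molecules, by 3.7 kcal/mol.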